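What has to be made and broken in `CC(C)[C:7]#[N+:8][CH2-:4].CCC[C:1]#[N:5]>>CCC[C:1]1=[N:5][CH2:4][N:8]=[C:7]1C(C)C`, and how high is the barrier?

Two bonds have to form, C7-C1 and C4-N5, and the triple bond C1-N5 drops to a double bond. As drawn, from left to right, this step is a 1,3-dipolar cycloaddition of a nitrile ylide to a cyano group. No bond breaks completely. Take the two molecules in turn. The nitrile ylide `CC(C)[C:7]#[N+:8][CH2-:4]` is a chain of three atoms, C7, N8 and C4. C7 carries the isopropyl group and a triple bond to N8. N8 bears the formal positive charge. C4 is a methylene end with the formal negative charge, joined to N8 by a single bond. The partner `CCC[C:1]#[N:5]` has a propyl group on C1, and N5 is the end nitrogen of its cyano group. The product `CCC[C:1]1=[N:5][CH2:4][N:8]=[C:7]1C(C)C` holds a new five-membered ring of C1, N5, C4, N8 and C7 and has no formal charge; C7 now bears the isopropyl group and a double bond to N8, C1 the propyl group, and C4 two hydrogens between the two ring nitrogens.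

Both barriers count from the separated molecules, at B3LYP-D3(BJ)/def2-SVP, with geometries and harmonic frequencies of that level, as ideal gases at 298.15 K and 1 atm each; in this class two molecules meet at the saddle point. To reach a free energy of activation the electronic barrier is corrected for zero-point energy, for thermal enthalpy and, through minus the temperature times its change, for entropy. In free energy the barrier of this step reads 18.6 kcal/mol, in electronic energy 5.4 kcal/mol: they differ by the correction, +13.2 kcal/mol. By itself the entropy term is +12.4 kcal/mol: two molecules that moved freely are one unit at the saddle point, and that motion is now vibration. The class is counted over 34 steps: their median correction is +13.3 kcal/mol, and four in five of them fall between +12.7 kcal/mol and +14.2 kcal/mol; the step told here lies inside that range. To estimate a further step of this class, add 13.3 kcal/mol to its electronic barrier and expect to be within 0.9 kcal/mol, as for at least four in five counted steps. Applied here the rule yields 18.7 kcal/mol, the calculation 18.6 kcal/mol; that leaves 0.1 kcal/mol, which is inside the margin.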